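`CC(=O)[N-:3]/[N+:7](C)=[N:8]/C.C[C:9]([N+](=O)[O-])=[CH2:4]>>CC(=O)[N:3]1[N:7](C)[N:8](C)[CH2:4][C@@:9]1(C)[N+](=O)[O-]`

`C/[N:8]=[N+:7](\C)[N-:3]C(=O)C(F)(F)F.C[C:9]([N+](=O)[O-])=[CH2:4]>>C[N:8]1[N:7](C)[N:3](C(=O)C(F)(F)F)[C@@:9](C)([N+](=O)[O-])[CH2:4]1`

The two reactions shown share their class: either one, taken from left to right as drawn, is a 1,3-dipolar cycloaddition of an azimine to an alkene.

Swap the three hydrogens on the methyl of the acetyl group for three fluorines and the acetyl member becomes the trifluoroacetyl member; the two drawings otherwise differ only in the product's configuration at C9, which is arbitrary, as each reaction gives both enantiomers. On the left of each arrow stand two molecules. One is the azimine, a chain of three nitrogens, N3, N7 and N8. N3 carries the formal minus charge and the acyl group, N7 carries a methyl and the formal plus charge, and N8 carries a methyl and is double-bonded to N7. The other molecule is the alkene, with a methylene end at C4 and with a methyl and a nitro group on C9. On the right of each arrow stands one molecule, built on a five-membered ring of N3, N7, N8, C4 and C9. The ring holds two bonds that the left-hand side lacks: N8-C4 forms and N3-C9 forms. N8-N7 drops to a single bond, C4-C9 drops to a single bond, and the formal charges on N3 and N7 are gone. No bond is lost outright. The changed group sits on N3 on both sides of the arrow, on an atom that takes a new bond. Its carbonyl carbon is bonded directly to N3, and the three fluorines of the trifluoroacetyl member stand on the carbon next to that carbonyl carbon.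

The four reaction energies are electronic energies, computed for the gas phase; either member's reaction energy is a difference between the separate, relaxed molecules of the two sides: right-hand side less left-hand side; which member has the lower, that is the more negative, reaction energy is said only for differences above 1.0 kcal/mol; the same structures, those optimised at B3LYP-D3(BJ)/def2-SVP, are used at both levels.

For the reaction energy at B3LYP-D3(BJ)/def2-SVP the calculation returns -48.9 kcal/mol for the acetyl member and -46.7 kcal/mol for the trifluoroacetyl member; the two differ by 2.2 kcal/mol, with the acetyl member the lower.

At ωB97M-V/def2-TZVP, -50.2 kcal/mol is computed as the reaction energy of the acetyl member, -46.8 kcal/mol as that of the trifluoroacetyl member; the difference comes to 3.4 kcal/mol, and the lower value belongs to the acetyl member.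

On paper, the trifluoroacetyl member's reaction forwards and the acetyl member's backwards add up to an exchange, whose energy is the trifluoroacetyl member's reaction energy less the acetyl member's.

As the level changes, the acetyl member's reaction energy shifts by -1.3 kcal/mol, the trifluoroacetyl member's by -0.1 kcal/mol; the difference reads +2.2 kcal/mol at B3LYP-D3(BJ)/def2-SVP and +3.4 kcal/mol at ωB97M-V/def2-TZVP and so changes by 1.2 kcal/mol.

Within the class (289 counted pairs from 214 reactions), a reaction energy shifts by 1.4 kcal/mol in the median, a difference by 0.8 kcal/mol (sizes only); eight in ten differences change by 1.4 kcal/mol at most; of 224 pairs with a lower member at B3LYP-D3(BJ)/def2-SVP, that member is still the lower at ωB97M-V/def2-TZVP in 203, the other one in none, and the call is too close in 21; that count includes this pair.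

For one more pair from the class, no correction is applied: the difference at B3LYP-D3(BJ)/def2-SVP is taken over at ωB97M-V/def2-TZVP, and eight times out of ten that misses by 1.4 kcal/mol or less; the lower member stays the lower in 203 of 224 pairs that can be ranked; the 0.8 kcal/mol of a difference compares with 1.4 kcal/mol for a reaction energy on its own: larger, though not double; the counts compare one setting with the other and give no verdict on either level.

The rule, applied to this pair, misses by 1.2 kcal/mol, within the 1.4 kcal/mol allowed; at B3LYP-D3(BJ)/def2-SVP as at ωB97M-V/def2-TZVP, the lower reaction energy belongs to the acetyl member.

How often such an estimate holds was counted on some computed cases of the class; for further cases it may hold less often.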